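A: One look at the structures: `[nH]1c2ccc(cc2cc1)Oc1c2n([n:8]cn1)cc(c2)C(=O)OC.C(=C)[CH2:7][Br:1]>>c1c2c(nc[n+:8]([CH2:7]C=C)n2cc1C(=O)OC)Oc1cc2cc[nH]c2cc1.[Br-:1]`. The forecaster's first thought was that two neutral partners would become an ion pair.

B: What happens here is a halide displacement at carbon by a pyridine-type ring nitrogen. N8-C7 forms and C7-Br1 breaks. N8 is bonded to a ring carbon and to the bridgehead nitrogen, and C7 is bonded to Br1 and to the vinyl group. What did the ion pair mean for the energy?

A: The forecaster reasoned that separating the charges would carry a cost. It reasoned that only the attraction within the pair and the spread of charge over the large cation would offset that cost.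

B: How good a nucleophile did N8 look?

A: The forecaster judged it weak. It expected the lone pair of N8 to be accessible in the ring plane. It thought that the second imine-type nitrogen and the ester group would draw electron density away. It expected the inductive pull of the bridgehead nitrogen to lower the basicity as well.

B: And the other partner?

A: The forecaster expected the vinyl group to ease attack at C7 by overlapping with the changing bonds. It judged bromide a good leaving group. The forecaster concluded that the weak nucleophile had to be weighed against the helped electrophile to reach a barrier.

B: What geometry did it picture?

A: The forecaster expected C7-Br1 to be stretched beyond its normal length. It expected N8-C7 to be longer than in the product. It reasoned that allylic stabilization would keep that geometry open.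

B: What is the barrier, then?

A: Both energies and geometries stem from a neural network potential named OrbMol v2. On the energies, barriers count from the partners' complex, in gas-phase electronic energy, if nothing else is said. The calculation arrives at a barrier of 41.8 kcal/mol. The blind guess of 27.0 kcal/mol for the barrier lay 14.8 kcal/mol too low. The barrier rests on a single initial conformer.

B: What geometry do N8, C7 and Br1 take at the transition state?

A: The computed saddle point has an angle N8-C7-Br1 of 167° in the transition structure. Wiberg bond orders and charges are from GFN2-xTB.

B: And the two changing bonds there?

A: The saddle point carries a bond order of 0.43 for N8-C7 at the saddle point beside a bond order of 0.37 for C7-Br1.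

B: Now C7-Br1 in lengths.

A: The structures give C7-Br1 measuring 1.96 Å at the start of the path and C7-Br1 measuring 2.63 Å at the saddle point. The forecast of 2.56 Å for C7-Br1 came out 0.07 Å too short.

B: And N8-C7?

A: The optimised structures show N8-C7 measuring 1.48 Å at the path's end and N8-C7 measuring 1.85 Å at the transition state. The guess of 2.00 Å for N8-C7 turned out 0.15 Å too long. The potential imitates ωB97M-V in def2-TZVPD.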